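In `[H]/[N:4]=[CH:6]\C.C=[C:7](C)[CH:8](N)[NH2:5]>>[H]/[N:5]=[CH:8]\N.C=[C:7](C)[CH:6](C)[NH2:4]`, the bonds to be made are C7-C6 and H5-N4, and the bonds to be broken are C8-C7 and N5-H5. A class here gathers steps in which the same bonds change; in this step a carbon-carbon bond forms, a hydrogen-nitrogen bond forms, a carbon-carbon bond breaks, a hydrogen-nitrogen bond breaks, a carbon-nitrogen single bond becomes a double bond and a carbon-nitrogen double bond becomes a single bond; its fellow members are steps that start from two molecules, from a public data set, recomputed here. The class takes in which changing bonds share an atom and leaves out all else in a structure; in size the members go up to 10 non-hydrogen atoms. One partner, `[H]/[N:4]=[CH:6]\C`, is an imine: N4 carries a single hydrogen and is doubly bonded to C6, and C6 carries a methyl group and a hydrogen. The other partner, `C=[C:7](C)[CH:8](N)[NH2:5]`, carries two amino groups on C8, one of them built on N5, along with a hydrogen, and C8 is joined to C7. C7 is an alkene carbon bearing a methylene end and a methyl group, and H5 is one of the two hydrogens on N5. C8-N5 rises to a double bond, and C6-N4 drops to a single bond. At the saddle point, C6, N4, H5, N5, C8 and C7 form a ring of six atoms. Of the products, `[H]/[N:5]=[CH:8]\N` is an amidine: C8 bears a hydrogen and an amino group besides its double bond to N5, and N5 has one hydrogen. In `C=[C:7](C)[CH:6](C)[NH2:4]`, C6 bears the alkene carbon C7, a methyl group, a hydrogen and N4, and N4 is now an amino group that holds the former H5. In this class two molecules meet at the saddle point; level, geometries and harmonic frequencies: B3LYP-D3(BJ)/def2-SVP; ideal gases, 298.15 K, 1 atm each; barriers count from the separated molecules. Zero-point energy, thermal enthalpy and entropy all change on the way up; the first two changes, and minus the temperature times the third, make the electronic barrier a free energy of activation. This step's barrier goes from 51.0 kcal/mol in electronic energy to 60.5 kcal/mol in free energy: by +9.5 kcal/mol. At the saddle point the two partners travel and tumble as one body; the free motion that is lost shows in the entropy term, +11.7 kcal/mol by itself. +10.5 kcal/mol is the median correction over 91 of the class's steps, and +8.4 kcal/mol to +11.7 kcal/mol holds four in five of them; the step told here lies inside that range. An estimate for a further step of the class: its electronic barrier and 10.5 kcal/mol on top, give or take 2.1 kcal/mol; at least four counted steps in five bear that out. This step's own sum, 61.5 kcal/mol, misses the computed 60.5 kcal/mol by 1.0 kcal/mol: inside the margin. With the geometries unchanged, a better level, ωB97M-V/def2-TZVP, gives this step an electronic barrier of 63.3 kcal/mol.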